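Start with the groups, as you would at the board: one end of this short chain is an amide group, and each of the two carbons beside it bears a hydroxyl group. The step as drawn is `N[C:6](=[O:5])/[C:3](O)=[CH:8]/O>>N[C:6]1=[C:3](O)[C@@H:8](O)[O:5]1`.

A class here gathers steps in which the same bonds change; in this step a carbon-oxygen bond forms, a carbon-carbon single bond becomes a double bond, a carbon-carbon double bond becomes a single bond and a carbon-oxygen double bond becomes a single bond; its fellow members are steps that start from one molecule, from a public data set, recomputed here. For the class it counts which bonds change and which of them share an atom, nothing else in the molecule; no member has more than 9 non-hydrogen atoms.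

Which atoms are we talking about? C6 is the amide carbon, bearing the amino group and double-bonded to O5. C3 is its neighbour in the chain, and it carries one of the hydroxyl groups. C8 is the other end of the chain, bearing the second hydroxyl group and one hydrogen, and a double bond joins it to C3. You are looking at an open-chain enol with an amide group on it.

What must change to reach the product, an isomer of this molecule? The C8-O5 bond forms. C3-C8 drops to a single bond, C6-C3 rises to a double bond, and C6-O5 drops to a single bond. At the saddle point, the reacting atoms form a ring of four atoms.

And what is new in the product? You now have a four-membered ring with O5 as its one oxygen and a carbon-carbon double bond. C8 is now a stereocentre, and C6 bears the amino group on that double bond.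

Both barriers are electronic energies in the gas phase, counted from the minimum at the reactant end of the path, on geometries from B3LYP-D3(BJ)/def2-SVP. At B3LYP/def2-SVP this step's barrier is 56.0 kcal/mol, at B3LYP-D3(BJ)/def2-SVP 56.4 kcal/mol: a move by +0.4 kcal/mol. Its class, 123 steps computed alike, has a median of +0.3 kcal/mol for that change, with eight of ten from -0.2 kcal/mol to +0.7 kcal/mol: this step lies inside that span. A small median move, +0.3 kcal/mol: the allowance is what to mind; for a next step of this class computed alike, add the class's median to its barrier at B3LYP/def2-SVP and allow 0.5 kcal/mol either way for the barrier at B3LYP-D3(BJ)/def2-SVP: in the class itself that held for eight of ten or more of the steps. Taken as it is, this step's barrier at B3LYP/def2-SVP misses the one at B3LYP-D3(BJ)/def2-SVP by 0.4 kcal/mol; with the median added it reads 56.3 kcal/mol and misses by 0.1 kcal/mol: within the allowance. The 123 steps counted include this step.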